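I start at the reactant end, where nothing has changed yet. One partner is `CC[C:2]#[N+:5][O-:1]`. It has an ethyl group on C2, then N5 with a formal positive charge, then O1 with a formal negative charge. The other partner is `O=C/[CH:7]=[CH:3]/c1ccco1`. Its C7 carries the aldehyde group and its C3 carries the furan ring. The product is `CC[C:2]1=[N:5][O:1][C@H:3](c2ccco2)[C@H:7]1C=O`.

I compare the two sides, bond by bond. C2-C7 forms. O1-C3 forms. That makes two new bonds. C2-N5 is drawn triple at the start and double in the product. C7-C3 drops to a single bond. The atoms O1, N5, C2, C7 and C3 end up joined in a ring of five atoms, so the reacting atoms close one ring. In the product the aldehyde group stands on C7, next to C2, and the furan ring stands on C3, next to O1.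

Now I write down what is open. Where on the path does the transition state lie? How high is it? Do the two new bonds change as a pair, or one after the other?

I need my terms fixed. Throughout, by bond order is meant the Wiberg bond order in the IAO basis, by charge the IAO charge. For the energies, barriers are counted from the complex of the two partners; unless something else is named they are given in electronic energy, in the gas phase, at B3LYP-D3(BJ)/def2-SVP.

I walk in from the reactant end. I look at the two gaps that have to close, the one at the carbon end and the one at the oxygen end. In the calculation, at 26% of the stretch of the path in which the bonds change the electronic energy at B3LYP-D3(BJ)/def2-SVP in the gas phase is 13.8 kcal/mol above the complex of the two partners, with C2-C7 at 2.26 Å (bond order 0.19), O1-C3 at 2.39 Å (0.15).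

Next I want the top of the path itself. The computed profile places it clearly: the transition state comes at 37% of the stretch of the path in which the bonds change. The height of the climb comes out as a 15.0 kcal/mol barrier in electronic energy above the complex of the two partners at B3LYP-D3(BJ)/def2-SVP in the gas phase. A single-point energy on the same geometry yields a 17.5 kcal/mol barrier in electronic energy above the complex of the two partners at ωB97M-V/def2-TZVP//B3LYP-D3(BJ)/def2-SVP in the gas phase.

I move on, past the top, toward the product. Again I watch the same two distances and their bond orders, one at each end of the three-atom unit. On this side of the path, at 51% of the stretch of the path in which the bonds change the electronic energy at B3LYP-D3(BJ)/def2-SVP in the gas phase is 12.4 kcal/mol above the complex of the two partners, with C2-C7 at 1.93 Å (bond order 0.55), O1-C3 at 2.19 Å (0.35).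

One question is still open, the one about sequence. I ask it of each bond separately. For the carbon end, C2-C7 reaches half of its change at 46% of the stretch of the path in which the bonds change. For the oxygen end, O1-C3 reaches half of its change at 62% of that stretch. As for the way the changes are spread, along the path the bonds change in one stage. Within that, along the path O1-C3 lags behind C2-C7.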